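The reactant `C=[CH:6][NH:8][O:3][CH2:2]O` is an open chain. Nitrogen N8 carries a vinyl group through C6, one hydrogen, and oxygen O3. That oxygen is joined to C2, and C2 bears a hydroxyl group and the hydrogen H2. With the labels written in, the step is `C=[CH:6][NH:8][O:3][CH2:2]O>>[H]/[N:8]=[O+:3]\[CH-:2]O.C=[CH2:6]`. On the way to the products, C2-H2 breaks, C6-H2 forms and N8-C6 breaks. The vinyl group therefore leaves as `C=C`, taking H2 with it. What remains is `[H]/[N:8]=[O+:3]\[CH-:2]O`, drawn with a double bond from N8 to a positively charged O3 and with a negative formal charge on C2, next to the hydroxyl group.

From these structures alone a forecaster tried to picture the path. The forecaster reasoned that H2 must pass through a small cycle made of C2, O3, N8, C6 and H2 itself. The forecaster judged the charged fragment to be costly against an ordinary neutral reactant, so the transition state should come late. On the sequence, the forecaster thought that the vinyl carbon would take up the hydrogen readily once the lone pair on nitrogen polarised the pi bond, a mistaken premise, since that donation makes the terminal carbon the nucleophilic one, not C6. It reasoned that the negative character built on C2 would then push C6 off N8. The hydrogen shift was expected to be finished before the bond to nitrogen stretched, so the path should show two phases around one transition state. The forecaster concluded that the small cycle, the costly product and the separation of charge in the absence of a medium should make the climb a hard one.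

Two conventions are needed to follow the path: energies are given in electronic energy at B3LYP-D3(BJ)/def2-SVP in the gas phase, unless something else is named, and a barrier is counted from the minimum at the reactant end of the path. Further, by bond order is meant the Wiberg bond order in the IAO basis, by charge the IAO charge.

The place to look at is the top of the path, where H2 sits between its two carbons and the distance from C6 to nitrogen is of interest. In the calculation, 59% into the stretch of the path in which the bonds change, the electronic energy at B3LYP-D3(BJ)/def2-SVP in the gas phase stands at 77.1 kcal/mol above the minimum at the reactant end of the path; C6-H2 is 1.18 Å long (bond order 0.75), C2-H2 is 1.73 Å long (0.20), N8-C6 is 1.99 Å long (0.45). Concerning the position of this point, the blind forecast that the transition state would be late holds: judged by how far the bond changes have come, the transition state is late.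

What remains to be seen is how the three contacts stand once the changes are over and ethylene has its new hydrogen. At the end, 100% into the stretch of the path in which the bonds change, the electronic energy at B3LYP-D3(BJ)/def2-SVP in the gas phase stands at 67.2 kcal/mol above the minimum at the reactant end of the path; C6-H2 is 1.10 Å long (bond order 0.92), C2-H2 is 2.07 Å long (0.04), N8-C6 is 2.44 Å long (0.10).

How is the motion distributed along the path? The blind forecast that the path would run in two stages does not hold: the path has a single stage. Turning to the sequence: the forecast that C6-H2 would change before N8-C6 along the path has the numbers leaning in its favour: they put C6-H2 ahead at the transition state, though not by enough on every measure for a firm call.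

Last comes the height of the climb. The path itself corresponds to a barrier of 77.1 kcal/mol in electronic energy above the minimum at the reactant end of the path at B3LYP-D3(BJ)/def2-SVP in the gas phase. Single-point energies on the same geometries yield a barrier of 86.3 kcal/mol in electronic energy above the minimum at the reactant end of the path at ωB97M-V/def2-TZVP//B3LYP-D3(BJ)/def2-SVP in the gas phase. For the height, the blind forecast of 50.0 kcal/mol for the barrier in electronic energy above the minimum at the reactant end of the path at B3LYP-D3(BJ)/def2-SVP in the gas phase came out 27.1 kcal/mol too low.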